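Notes to self: one saddle point, several numbers called the barrier. The step as drawn: `[CH:4]#[N+:6][S-:1].c1csc([CH:3]=[O:9])c1>>c1csc([C@H:3]2[S:1][N:6]=[CH:4][O:9]2)c1`. On the left, C4 carries one hydrogen and is triply bonded to N6, which bears the positive charge. S1, with the negative charge, sits on the other side of N6. In the other reactant, C3 is the aldehyde carbon: it has one hydrogen, the double bond to O9, and the thiophene ring, attached through the ring carbon next to the ring sulfur. Two bonds form, C4-O9 and S1-C3. O9-C3 drops to a single bond, and C4-N6 is drawn triple on the left and double on the right. The new ring has five atoms. In the product, the thiophene ring sits on C3.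

The step drawn here, read from left to right, is a 1,3-dipolar cycloaddition of a nitrile sulfide to a carbonyl group.

How high is the saddle point above the two molecules? How far does that number move with the kind of energy, the level and the medium?

Barriers are counted from the separated molecules; unless something else is named they are given in electronic energy, in the gas phase, at ωB97M-V/def2-TZVP//B3LYP-D3(BJ)/def2-SVP. The calculation gives a barrier of 8.0 kcal/mol in electronic energy above the separated molecules at ωB97M-V/def2-TZVP//B3LYP-D3(BJ)/def2-SVP in the gas phase.

Now the kinds of energy, one at a time. With the zero-point term, the step has a barrier of 9.6 kcal/mol in electronic energy with zero-point energy above the separated molecules at ωB97M-V/def2-TZVP//B3LYP-D3(BJ)/def2-SVP in the gas phase. Enthalpy comes next, at a barrier of 8.7 kcal/mol in enthalpy above the separated molecules at ωB97M-V/def2-TZVP//B3LYP-D3(BJ)/def2-SVP in the gas phase.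

The free energy of activation is the gap in free energy between the transition state and the reactants, taken at a stated temperature and standard state.

The first free-energy value is a barrier of 20.3 kcal/mol in free energy (harmonic, 1 atm) above the separated molecules at ωB97M-V/def2-TZVP//B3LYP-D3(BJ)/def2-SVP in the gas phase. The other treatment of the low modes brings a barrier of 21.1 kcal/mol in free energy (low modes after Grimme, 1 atm) above the separated molecules at ωB97M-V/def2-TZVP//B3LYP-D3(BJ)/def2-SVP in the gas phase. The other standard state yields a barrier of 18.4 kcal/mol in free energy (harmonic, 1 M) above the separated molecules at ωB97M-V/def2-TZVP//B3LYP-D3(BJ)/def2-SVP in the gas phase, and beside it stands a barrier of 19.2 kcal/mol in free energy (low modes after Grimme, 1 M) above the separated molecules at ωB97M-V/def2-TZVP//B3LYP-D3(BJ)/def2-SVP in the gas phase.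

Now the level of theory, with the structures left as they are. On the geometries optimised at B3LYP-D3(BJ)/def2-SVP, the saddle point's and those of the minima on both sides, the barrier in electronic energy above the separated molecules in the gas phase comes to 4.2 kcal/mol at B3LYP-D3(BJ)/def2-SVP, 10.8 kcal/mol at B3LYP/6-31G(d), 9.3 kcal/mol at M06-2X/def2-TZVP and 8.0 kcal/mol at ωB97M-V/def2-TZVP. Taking the geometry's own level as the reference, going from B3LYP-D3(BJ)/def2-SVP to B3LYP/6-31G(d)//B3LYP-D3(BJ)/def2-SVP, in electronic energy in the gas phase, raises the barrier, counted from the separated molecules, by 6.6 kcal/mol. With that same reference, going from B3LYP-D3(BJ)/def2-SVP to M06-2X/def2-TZVP//B3LYP-D3(BJ)/def2-SVP, in electronic energy in the gas phase, raises the barrier, counted from the separated molecules, by 5.1 kcal/mol.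

Last come the continuum media. Going from the gas phase to a conductor-like polarizable continuum model of acetonitrile at B3LYP-D3(BJ)/def2-SVP, in electronic energy, raises the barrier, counted from the separated molecules, by 3.8 kcal/mol, and going from the gas phase to the SMD (solvation model based on density) continuum model of acetonitrile at B3LYP-D3(BJ)/def2-SVP, in electronic energy, raises the barrier, counted from the separated molecules, by 3.5 kcal/mol. For the other solvent, going from the gas phase to a conductor-like polarizable continuum model of toluene at B3LYP-D3(BJ)/def2-SVP, in electronic energy, raises the barrier, counted from the separated molecules, by 1.9 kcal/mol, and going from the gas phase to the SMD (solvation model based on density) continuum model of toluene at B3LYP-D3(BJ)/def2-SVP, in electronic energy, raises the barrier, counted from the separated molecules, by 2.2 kcal/mol.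

Where does the step lead? The step has a reaction energy of -31.8 kcal/mol in electronic energy between the minima at the two ends of the path at ωB97M-V/def2-TZVP//B3LYP-D3(BJ)/def2-SVP in the gas phase. The same path has a reaction energy of -22.6 kcal/mol in electronic energy between the minima at the two ends of the path at B3LYP-D3(BJ)/def2-SVP in the gas phase.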